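`COC(=O)[c:1]1nc[cH:5][n:4][n:9]1.[CH:8]#[CH:6]`

Two bonds have to form, C1-C8 and C5-C6, and two have to break, C1-N9 and N4-C5, and we write the whole reaction on the board with those labels: `COC(=O)[c:1]1nc[cH:5][n:4][n:9]1.[CH:8]#[CH:6]>>COC(=O)[c:1]1nc[cH:5][cH:6][cH:8]1.[N:4]#[N:9]`. Let us take the left side slowly. The ring of `COC(=O)[c:1]1nc[cH:5][n:4][n:9]1` has six atoms. The ester group stands on C1. Going round one way from C1 we meet N9, then N4, then C5, which carries a hydrogen. Going round the other way we meet a ring nitrogen, then a ring carbon with its hydrogen, then C5 again. C1 and C5 stand opposite each other in the ring. The other reactant, `[CH:8]#[CH:6]`, brings two carbons, C8 and C6, joined by a triple bond. C8 has to bond to C1 and C6 has to bond to C5. On the right of the arrow stands `COC(=O)[c:1]1[cH:8][cH:6][cH:5]cn1`, again a ring of six atoms. It keeps the ester group on C1 and holds C6 and C8 where N4 and N9 stood. N4 and N9 stay bonded to each other and leave as `N#N`.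

As drawn, from left to right, this step is a Diels-Alder reaction of a triazine or pyridazine with an alkyne in which dinitrogen leaves in the same kinetic step. From the saddle point the path followed at this level leads down to the aromatic ring and dinitrogen and passes the bicyclic adduct's geometry without stopping at a minimum.

We now fix our terms for the numbers to come: read every energy as electronic energy at B3LYP-D3(BJ)/def2-SVP in the gas phase unless the sentence names something else, and every barrier as measured from the complex of the two partners. By bond order is meant the Wiberg bond order in the IAO basis, by charge the IAO charge.

With those terms in place, we start from the two reactants and follow the four labelled bonds along the path. Where does the transition state lie? The transition state lies at 19% of the stretch of the path in which the bonds change. Judged by how far the bond changes have come at the transition state, 20% on average (under 40% early, over 60% late), the transition state is early; the per cent of the stretch says where it lies on the way, which is another measure. Look at C1-C8 and C5-C6 there, and at C1-N9 and N4-C5 beside them: once 19% of the stretch of the path in which the bonds change lies behind, the electronic energy at B3LYP-D3(BJ)/def2-SVP in the gas phase has come to 23.2 kcal/mol above the complex of the two partners; C1-C8 measures 2.18 Å (bond order 0.33), C5-C6 measures 2.14 Å (0.36), C1-N9 measures 1.39 Å (1.21), N4-C5 measures 1.38 Å (1.25). How high is this saddle point? The calculation gives a barrier of 23.2 kcal/mol at B3LYP-D3(BJ)/def2-SVP in the gas phase, in electronic energy, above the complex of the two partners. Beside it stands a barrier of 25.2 kcal/mol at ωB97M-V/def2-TZVP//B3LYP-D3(BJ)/def2-SVP in the gas phase, in electronic energy, above the complex of the two partners. How far has C5-C6 come there against C1-C8? At the transition state, C5-C6 and C1-C8 are about equally far along. And C1-N9 against N4-C5? At the transition state, C1-N9 and N4-C5 are about equally far along.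

Now the whole stretch. Do the four bonds change together or one after the other? Along the path C5-C6 and C1-C8 change together, and along the path C1-N9 and N4-C5 change together. What about C5-C6 against N4-C5? Along the path C5-C6 changes before N4-C5. And C1-C8 against C1-N9, the two bonds at C1? Along the path C1-N9 lags behind C1-C8. Where along the stretch do those two stand at the middle of their change? C1-C8 reaches half of its change at 35% of the stretch of the path in which the bonds change, and C1-N9 reaches half of its change at 63% of that stretch. The path runs in two stages through a single transition state, with no minimum between them.

Then we read C1-N9 and N4-C5 again, with C1-C8 and C5-C6 beside them: once 75% of the stretch of the path in which the bonds change lies behind, the electronic energy at B3LYP-D3(BJ)/def2-SVP in the gas phase has come to 36.9 kcal/mol below the complex of the two partners; C1-C8 measures 1.45 Å (bond order 1.16), C5-C6 measures 1.45 Å (1.17), C1-N9 measures 1.89 Å (0.43), N4-C5 measures 1.81 Å (0.50). The point at 75% of that stretch is not the path's end: its energy stands 67.4 kcal/mol above the minimum at the product end of the path. For the whole step the calculation finds a -104.3 kcal/mol reaction energy at B3LYP-D3(BJ)/def2-SVP in the gas phase, in electronic energy, between the minima at the two ends of the path.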